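What does it cost to close a five-membered ring across a carbonyl group? Before any energy can answer that, the atoms have to be placed. The reaction as drawn is `[CH:8]#[N+:5][O-:2].C[C:7](c1ncco1)=[O:1]>>C[C@:7]1(c2ncco2)[O:2][N:5]=[CH:8][O:1]1`. As drawn, from left to right, this step is a 1,3-dipolar cycloaddition of a nitrile oxide to a carbonyl group. Partner A is `[CH:8]#[N+:5][O-:2]`, which bears O2, N5 and C8, and partner B is `C[C:7](=[O:1])c1ncco1`, which bears O1 and C7.

Start with what the drawing settles. In partner A, C8 carries a hydrogen and is drawn with a triple bond to N5, and N5 carries O2. In partner B, C7 is drawn with a double bond to O1, and it also bears a methyl group and a five-membered ring holding nitrogen and oxygen. Two bonds form: C8-O1 and O2-C7. The product ring runs C7, O2, N5, C8, O1 and back to C7. O1-C7 drops to a single bond, and C8-N5 is drawn double in the product.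

What has to be known next is the geometry of the saddle point between these two ends. How far apart are the reacting atoms there? The optimised structure has 1.89 Å for C8-O1 and 2.27 Å for O2-C7 at the transition state. The path ends with C8-O1 at 1.35 Å at the product end of the path and O2-C7 at 1.44 Å.

Distances alone are a poor measure of bonding, and a second measure is needed. By bond order is meant the Wiberg bond order in the IAO basis, by charge the IAO charge, at B3LYP-D3(BJ)/def2-SVP. How far has each new bond come at this point? C8-O1 has made 35% of its change in bond order at the transition state, and O2-C7 has made 25% of its change in bond order. On average the two forming bonds stand at 30% of their change in bond order, and the transition state is early. And the bonds already present in the partners? The same structure holds C8-N5 with a bond order of 2.15 at the transition state, O1-C7 with a bond order of 1.51 and N5-O2 with a bond order of 1.35.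

Does the path pass through separate stages, or through a single one? Along the path the bonds change in one stage. What moves in the mode that crosses the saddle point? The structure has a single imaginary frequency of 490i cm-1, and of the stretching of the two forming bonds in the imaginary mode, C8-O1 makes up 76%.

Which partner gives electrons to which? The orbitals come first: the gap from the HOMO of partner B to the LUMO of partner A at B3LYP-D3(BJ)/def2-SVP, 7.6 eV, is larger than the gap from the HOMO of partner A to the LUMO of partner B at B3LYP-D3(BJ)/def2-SVP, 5.5 eV. The charges then show how much moves: partner A has given up 0.03 e of charge at the transition state, and partner B has taken up 0.03 e of charge at the transition state.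

Now the energies can be asked for. Unless something else is named, an energy here is an electronic energy at ωB97M-V/def2-TZVP on geometries from B3LYP-D3(BJ)/def2-SVP in the gas phase, and a barrier is counted from the separated molecules. What does it take to bend each partner into shape? Partner A needs 25.0 kcal/mol of electronic energy to distort partner A into its transition-state shape at B3LYP-D3(BJ)/def2-SVP in the gas phase. Partner B needs 4.3 kcal/mol of electronic energy to distort partner B into its transition-state shape at B3LYP-D3(BJ)/def2-SVP in the gas phase. What do the bent partners recover from each other? Set against these costs stands an electronic interaction energy of -16.6 kcal/mol between the two distorted partners at the transition state at B3LYP-D3(BJ)/def2-SVP in the gas phase.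

That leaves the opening question. How high is the climb from the separated molecules? The calculation gives a barrier of 15.8 kcal/mol in electronic energy above the separated molecules at ωB97M-V/def2-TZVP//B3LYP-D3(BJ)/def2-SVP in the gas phase. And where does the step end? Its last figure is a reaction energy in electronic energy between the separate, relaxed molecules of the two sides at ωB97M-V/def2-TZVP//B3LYP-D3(BJ)/def2-SVP in the gas phase that comes to -35.8 kcal/mol.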